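`C[O:9][C@:5]1(C)[N:1]=[N:2]1`

I begin with the drawing. The ring has three atoms: C5, N1 and N2. The two nitrogens share a double bond. C5 carries a methyl group and a methoxy group, and the methoxy oxygen, O9, sits directly on C5. Here is the step: `C[O:9][C@:5]1(C)[N:1]=[N:2]1>>C[O:9][C:5]C.[N:1]#[N:2]`

The step drawn here, read from left to right, is a loss of dinitrogen from a diazirine to a carbene.

Now I do the bookkeeping. C5-N1 breaks. C5-N2 breaks. Nothing new forms between separate atoms. N1-N2 is drawn double on the left and triple on the right. C5 ends up holding only its methyl group and O9.

That leaves me with open questions, and I take them one at a time. The bond orders are of Wiberg's kind, in the IAO basis and the charges are IAO charges, at B3LYP-D3(BJ)/def2-SVP. Do the two ring bonds stretch alike? How far has each one travelled at the saddle point? What happens at O9 and between the nitrogens?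

I take the lengths. In the calculation the ring starts with C5-N1 at 1.45 Å at the reactant end of the path and C5-N2 at 1.46 Å. At the saddle point, C5-N1 at the transition state, 1.71 Å, is shorter than C5-N2, 2.01 Å.

Next, the bond orders. The bond order of C5-N2 at the transition state, 0.53, is smaller than that of C5-N1, 0.68. As for the distance covered, C5-N1 has covered 28% of the way to its product bond order at the transition state, and C5-N2 has covered 44% of the way to its product bond order.

Now the neighbours of those bonds. The nitrogen pair at this point has an N1-N2 bond order of 2.32. The methoxy side has an O9-C5 bond order of 1.25.

What about the charge on the carbon? I set 0.34 e on C5 at the reactant end of the path beside 0.16 e on C5 at the transition state.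

Where does this point lie on the path? The transition state is early, and on average the two breaking bonds stand at 36% of their change in bond order at the transition state. Is there any intermediate stage? Along the path the bonds change in one stage, with a synchronicity of 0.77 at the transition state.

Only the energy remains. What follows is electronic energy at ωB97M-V/def2-TZVP on geometries from B3LYP-D3(BJ)/def2-SVP in the gas phase wherever nothing else is named, with each barrier counted from the reactant at its lowest located minimum. To get through, the molecule has to pass a 29.5 kcal/mol barrier in electronic energy above the reactant at its lowest located minimum at ωB97M-V/def2-TZVP//B3LYP-D3(BJ)/def2-SVP in the gas phase. Where does the step end? It closes with a -1.7 kcal/mol reaction energy in electronic energy between the separate, relaxed molecules of the two sides at ωB97M-V/def2-TZVP//B3LYP-D3(BJ)/def2-SVP in the gas phase.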